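The bonds that have to be made and broken carry labels on their carbon and oxygen atoms in the reaction as drawn: `COC[CH2:3][OH:9].C1CC[C:7](=[O:6])C1>>COC[CH:3]=[O:9].C1CC[CH:7]([OH:6])C1`. As drawn, from left to right, this step is an uncatalysed transfer of two hydrogens from an alcohol to a carbonyl group.

H3-C7 and H9-O6 have to be made; H3-C3 and O9-H9 have to be broken. In the drawn structures, C3-O9 rises to a double bond and C7-O6 drops to a single bond. On the alcohol side the reacting atoms are C3, O9, H3 and H9; on the ketone side they are C7 and O6.

The alcohol is methoxyethanol, `COC[CH2:3][OH:9]`. C3 is a primary alcohol carbon: it bears H3, a second hydrogen without a label, the hydroxyl oxygen O9 and a methylene carbon. O9 bears H9. The methylene carbon next to C3 carries the methoxy group, and the oxygen of that group carries a methyl group.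

The ketone is cyclopentanone, `[O:6]=[C:7]1CCCC1`, a ring of five carbons. C7 is its carbonyl carbon: it bears O6 through the double bond, has a ring methylene group on either side and carries no hydrogen. O6 is bonded to C7 alone.

Reading across the arrow, H3 goes from carbon to carbon, from C3 to C7. H9 goes from oxygen to oxygen, from O9 to O6. The alcohol ends as methoxyacetaldehyde, `COC[CH:3]=[O:9]`: C3 keeps its unnamed hydrogen and its methylene neighbour, and O9 is now its carbonyl oxygen. The methoxy group stands on the carbon next to this aldehyde carbon, as it stood next to C3 in the alcohol. The ketone ends as cyclopentanol, `[OH:6][CH:7]1CCCC1`: C7 now bears the former H3, and O6 now bears the former H9 as the hydroxyl group of a secondary alcohol. The methoxy group and the ring methylene groups hold none of the bonds that change. All six changes belong to the same step.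

A bond's progress is the share made of its change in Wiberg bond order from end to end of the path; the energies, electronic, in the gas phase, at B3LYP-D3(BJ)/def2-SVP, count from the complex of the two partners. 32.9 kcal/mol is the barrier, +9.7 kcal/mol the reaction energy. The saddle point in numbers: H3-C7 1.34 Å (bond order 0.44), H9-O6 1.15 Å (bond order 0.49), H3-C3 1.31 Å (bond order 0.48) and O9-H9 1.25 Å (bond order 0.38). There the four forming and breaking bonds have come 53% of their way on the mean; in its class, 40 steps computed alike, the median is 51% and eight of ten lie between 47% and 54%: this step lies at the upper edge of that span, within a point of its end. These steps split at their median reaction energy, +5.8 kcal/mol: the less uphill half has its saddle points at a median of 50%, the other half at 53%: in this class the bonds have come less far at the saddle points of the less uphill steps; this step is of the more uphill half. Taken class by class, 116 classes computed alike: the classes' saddle points lie at a median of 27% in the third with the most downhill median reaction energies (-107.7 kcal/mol to -31.9 kcal/mol), 40% in the middle third, 51% in the third at the uphill end (-6.0 kcal/mol to +37.8 kcal/mol); this step's class, at +5.8 kcal/mol, belongs to the last third; for related steps textbooks know this direction, the more downhill the earlier the saddle point, as the Hammond postulate. A next step of this step's class has 4 points to allow for around the class's median: eight of ten or more of its steps keep within that; less far the less uphill that next step is.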